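Follow the step `CC[C@H:9]1[CH2:6][C:7](C(F)(F)F)=[N:3]1>>CC/[CH:9]=[N:3]\[C:7](C(F)(F)F)=[CH2:6]` along its path and state the position of its transition state and the height of its barrier.

C6-C9 breaks, and the drawing shows no new bond between atoms that stood unbonded. Between the two sides as drawn, C6-C7 rises to a double bond, N3-C9 rises to a double bond and C7-N3 drops to a single bond. Reactant and product are isomers: no atom is gained or lost.

The reactant `CC[C@H:9]1[CH2:6][C:7](C(F)(F)F)=[N:3]1` holds a four-membered ring. Going round the ring one meets N3, C7, C6 and C9. The double bond of the ring joins C7 to N3. C7 also carries the trifluoromethyl group, C6 is a methylene carbon, and C9 bears an ethyl group and one hydrogen and is a stereocentre. The product `[CH2:6]=[C:7](/[N:3]=[CH:9]\CC)C(F)(F)F` is an open chain. In it C9 still bears the ethyl group and is double-bonded to N3; N3 is singly bonded to C7; and C7 carries the trifluoromethyl group and is double-bonded to C6, a methylene end. The stereocentre at C9 is gone in the product.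

The step drawn here, read from left to right, is a four-electron ring opening of a 1-azetine.

For all that comes, the level is B3LYP-D3(BJ)/def2-SVP in the gas phase and the energies are given in electronic energy, unless something else is named; a barrier is counted from the minimum at the reactant end of the path. The bond orders are of Wiberg's kind, in the IAO basis.

The bond to look at along the path is C6-C9, the one that breaks. In the calculation, at 5% of the stretch of the path in which the bonds change the electronic energy at B3LYP-D3(BJ)/def2-SVP in the gas phase is 18.3 kcal/mol above the minimum at the reactant end of the path, with C6-C9 at 1.79 Å (bond order 0.91).

Where does the transition state lie? The transition state lies at 37% of the stretch of the path in which the bonds change.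

How high is the barrier? The climb comes out as a 37.7 kcal/mol barrier in electronic energy above the minimum at the reactant end of the path at B3LYP-D3(BJ)/def2-SVP in the gas phase. Beside it stands a 41.0 kcal/mol barrier in electronic energy above the minimum at the reactant end of the path at ωB97M-V/def2-TZVP//B3LYP-D3(BJ)/def2-SVP in the gas phase.

How far has the bond change come at the transition state? Judged by how far the bond change has come at the transition state, 45% (under 40% early, over 60% late), the transition state is central; the per cent of the stretch says where it lies on the way, which is another measure.

Where on the path is C6-C9 half changed? C6-C9 is half changed at 40% of the stretch of the path in which the bonds change. The path has a single stage.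

The atoms to look at next are C6 and C9, the ends of the bond that breaks. At 96% of the stretch of the path in which the bonds change the electronic energy at B3LYP-D3(BJ)/def2-SVP in the gas phase is 6.1 kcal/mol above the minimum at the reactant end of the path, with C6-C9 at 2.71 Å (bond order 0.08).

The point at 96% of that stretch is not the path's end: its energy stands 13.6 kcal/mol above the minimum at the product end of the path. The calculation gives a -7.5 kcal/mol reaction energy in electronic energy between the minima at the two ends of the path at B3LYP-D3(BJ)/def2-SVP in the gas phase.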